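The reactant `CCC[CH:5]1[CH:8]=[CH:9][CH:4]=[CH:6]1` is a five-membered carbon ring that holds two double bonds and one saturated carbon. That saturated carbon is C5, and it carries both the propyl chain and the hydrogen H5. Its two ring neighbours are C8 and C6, each an end of the diene, and C9 and C4 make up the rest of the ring. In the product `CCC[C:5]1=[CH:8][CH:9]=[CH:4][CH2:6]1` the hydrogen stands on C6, and the propyl chain is attached to a carbon of a double bond. As drawn, H5-C5 breaks and H5-C6 forms. Around the ring, C5-C8 rises to a double bond and C9-C4 rises to a double bond, while C8-C9 drops to a single bond and C4-C6 drops to a single bond. The labelled reaction is `CCC[C@@H:5]1[CH:8]=[CH:9][CH:4]=[CH:6]1>>CCC[C:5]1=[CH:8][CH:9]=[CH:4][CH2:6]1`.

What would one expect from these structures alone? The forecaster reasoned that the ring keeps C5 and C6 close, so that the hydrogen would be shared between both carbons at the saddle point. It reasoned that no charge separation is needed and that no intermediate could form, so the path should run in one stage. The forecaster judged the two carbons to be nearly equivalent, and the hydrogen was expected to lie roughly midway between them at the saddle point, which should make the transition state central. The forecaster thought that the hydrogen moves only a short way, yet it reasoned that a carbon-hydrogen bond would still have to be loosened on the way to the top. The propyl chain was expected to change the barrier only mildly, since the forecaster assumed that it does not conjugate with the diene. Breaking and forming were expected to go together, with neither bond leading.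

Two conventions are needed to follow the path: the level is B3LYP-D3(BJ)/def2-SVP in the gas phase and the energies are given in electronic energy, unless something else is named; a barrier is counted from the minimum at the reactant end of the path; and bond orders are Wiberg bond orders in the IAO basis.

The place to look near the reactant end is the hydrogen and its two carbon partners: at 3% of the stretch of the path in which the bonds change the electronic energy at B3LYP-D3(BJ)/def2-SVP in the gas phase is 8.4 kcal/mol above the minimum at the reactant end of the path, with H5-C6 at 1.87 Å (bond order 0.04), H5-C5 at 1.13 Å (0.83). Where along the path does the top lie? The transition state comes at 50% of the stretch of the path in which the bonds change. At the top of the path the calculation gives a barrier in electronic energy above the minimum at the reactant end of the path at B3LYP-D3(BJ)/def2-SVP in the gas phase that comes to 24.3 kcal/mol. On the same geometries, the second level yields a barrier in electronic energy above the minimum at the reactant end of the path at ωB97M-V/def2-TZVP//B3LYP-D3(BJ)/def2-SVP in the gas phase that comes to 24.4 kcal/mol. Concerning the height, the blind forecast of 25.0 kcal/mol for the barrier in electronic energy above the minimum at the reactant end of the path at B3LYP-D3(BJ)/def2-SVP in the gas phase came out 0.7 kcal/mol too high, which counts as a hit.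

Beyond the saddle point the same two distances are again the thing to watch, now on the product side: at 73% of the stretch of the path in which the bonds change the electronic energy at B3LYP-D3(BJ)/def2-SVP in the gas phase is 17.2 kcal/mol above the minimum at the reactant end of the path, with H5-C6 at 1.17 Å (bond order 0.73), H5-C5 at 1.57 Å (0.16).

Three questions about the course of the reaction remain. On the location of the saddle point, the blind forecast that the transition state would be central holds: judged by how far the bond changes have come, the transition state is central. The forecast that the path would run in one stage holds: the path has a single stage. As to the sequence of the two bonds to hydrogen, the forecast that the two bonds would change together along the path is left without a verdict here.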